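I look at what the forecaster looked at: `C=C` and `[H]/N=C(/NO)OC` on one side, `CCOC` and `N#CNO` on the other. The forecaster pictured a ring of six reacting atoms as its opening thought. It reasoned that the imidate would give both its oxygen group and its imine hydrogen to the alkene in one act.

I check the bookkeeping on the drawings myself. The labelled reaction is `[CH2:7]=[CH2:5].C[O:9]/[C:3](NO)=[N:8]\[H]>>C[O:9][CH2:5][CH3:7].ON[C:3]#[N:8]`. C7-H8 forms. C5-O9 forms. H8-N8 breaks. O9-C3 breaks. In the product C3 and N8 share a triple bond. In the product C5 and C7 share a single bond. The ring is C7, C5, O9, C3, N8, H8. Six atoms. Good.

Now the forecaster's case for the barrier. The forecaster reasoned that the alkene carries no group that would prepare either carbon for oxygen or for hydrogen. It thought that the two bonds to be given up should both be strong. The forecaster argued that the reward of the carbon-nitrogen triple bond would come only when the oxygen has left its carbon. In the forecaster's view the hydroxylamino group would be a spectator, and it thought that this group would help only slightly. The forecaster concluded that the barrier should be that of an unassisted transfer onto a plain alkene.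

Next its geometry. The forecaster reasoned that hydrogen would sit roughly between nitrogen and carbon, since it mistakenly judged the two to hold a proton about equally, though an alkyl C-H is far less acidic than an imine N-H. It expected the new bond to carbon to be the longer of the two, because it thought of carbon as the bigger and less electronegative partner. The forecaster judged the whole picture to be balanced between the two sides, so its guess for the transition state was central.

That is the forecast. I turn to the saddle point itself. I take the geometry before anything else. The calculation gives 1.22 Å for C7-H8 and 1.90 Å for C5-O9 and 1.53 Å for H8-N8 and 1.55 Å for O9-C3 at the transition state.

I want bond orders next, and I need to know what they mean here: charges are IAO charges and bond orders are Wiberg bond orders in the IAO basis, at B3LYP-D3(BJ)/def2-SVP on the data set's geometries. For the hydrogen the calculation gives C7-H8 with a bond order of 0.60 at the transition state and H8-N8 with a bond order of 0.26. For the oxygen it gives C5-O9 with a bond order of 0.47 and O9-C3 with a bond order of 0.70. I set the two breaking bonds side by side: the bond order of O9-C3 at the transition state, 0.70, is larger than that of H8-N8, 0.26. On shares of change: H8-N8 has made 71% of its change in bond order at the transition state, and O9-C3 has made 33% of its change in bond order. The matching fact is plain: H8-N8 is further along than O9-C3 at the transition state. For the other two bonds: C7-H8 has made 63% of its change in bond order at the transition state, and C5-O9 has made 48% of its change in bond order. Over the whole set, the four forming and breaking bonds have made 54% of their change in bond order on average. The calculation also gives a synchronicity of 0.84 at the transition state. The two bonds that only change order are C3-N8 with a bond order of 2.13 at the transition state and C5-C7 with a bond order of 1.28.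

Where does the charge sit? The calculation gives C7 with a charge of -0.45 e and N8 with a charge of -0.52 e. Between them is H8 with a charge of 0.23 e.

Now I need energies, and a convention for them: the level is B3LYP-D3/TZVP in the gas phase and the energies are given in electronic energy, unless something else is named; a barrier is counted from the separate reactants, each as the data set optimised it on its own. The RGD1 data set reports no path followed from this saddle point at a DFT level; it assigned the saddle point to this reaction with a trained classifier; the energies, at B3LYP-D3/TZVP, are the set's own, and the bond orders and charges are ours, at B3LYP-D3(BJ)/def2-SVP on the set's geometries. How high is the climb? The calculation gives a 69.7 kcal/mol barrier in electronic energy at B3LYP-D3/TZVP in the gas phase (above the separate reactants, each as the data set optimised it on its own). Between the two sides it gives a 4.6 kcal/mol reaction energy in electronic energy at B3LYP-D3/TZVP in the gas phase (between the molecules of the two sides, each as the data set optimised it on its own). For the way back it gives a 65.0 kcal/mol reverse barrier in electronic energy at B3LYP-D3/TZVP in the gas phase (above the separate products, each as the data set optimised it on its own).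

I go item by item. On the barrier: the blind forecast of 47.0 kcal/mol for the barrier in electronic energy at B3LYP-D3/TZVP in the gas phase (above the separate reactants, each as the data set optimised it on its own) lies 22.7 kcal/mol under the calculated value. On the bond from hydrogen to carbon: the blind forecast of 1.40 Å for C7-H8 at the transition state is 0.18 Å longer than the calculated value. On the bond from hydrogen to nitrogen: the forecast of 1.30 Å for H8-N8 is 0.23 Å shorter than the calculated value. On the look of the saddle point: the blind forecast that the transition state would be central holds: the saddle point is central.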